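`[CH:4]#[N+:9][NH-:7].C/[CH:8]=[CH:1]/C>>C[C@@H:8]1[CH:4]=[N:9][NH:7][C@H:1]1C`

`[CH:4]#[N+:9][NH-:7].CS(=O)(=O)/[CH:1]=[CH:8]/C>>CS(=O)(=O)[C@@H:1]1[NH:7][N:9]=[CH:4][C@H:8]1C`

One class holds both reactions shown: taken from left to right as drawn, either one is a 1,3-dipolar cycloaddition of a nitrile imine to an alkene.

One group differs between the two structures: the methyl member carries a methyl group where the methylsulfonyl member carries a methylsulfonyl group, bonded through its sulfur. On the left-hand side of each reaction stand two separate molecules: the nitrile imine, a chain of C4, N9 and N7 with a plus charge on N9 and a minus charge on N7, and the alkene, with its double bond between C8 and C1. On the right-hand side stands one neutral molecule, a five-membered ring that runs C4, N9, N7, C1, C8 and back to C4. Two bonds are new on that side: C4-C8 and N7-C1. C8-C1 drops to a single bond. C4-N9, a triple bond on the left-hand side, is a double bond on the right-hand side. The changed group sits directly on an atom whose bonds change: on the left-hand side on C1, one end of the alkene double bond, and on the right-hand side on C1 as a ring carbon bonded to N7 and C8.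

The four numbers rest on the structures optimised in the gas phase; only the medium changes; the reaction energies stay electronic and at B3LYP-D3(BJ)/def2-SVP; both reaction energies are defined alike: the difference between the separate, relaxed molecules of the two sides, with the left-hand side subtracted; lower means more negative or less positive, and a lower member is named only where the two differ by more than 1.0 kcal/mol.

In the gas phase the methyl member shows a reaction energy of -62.3 kcal/mol, the methylsulfonyl member one of -66.6 kcal/mol; the two differ by 4.3 kcal/mol, with the methylsulfonyl member the lower.

The methyl member has a reaction energy of -61.8 kcal/mol in a conductor-like polarizable continuum model of toluene, the methylsulfonyl member one of -64.9 kcal/mol: the methylsulfonyl member is lower in reaction energy by 3.1 kcal/mol.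

The difference, the methylsulfonyl member's reaction energy less the methyl member's, is itself a reaction energy: that of a formal exchange, the methylsulfonyl member's reaction run forwards and the methyl member's run backwards.

The methyl member's reaction energy shifts by +0.5 kcal/mol between the gas phase and the conductor-like model of toluene; the methylsulfonyl member's shifts by +1.7 kcal/mol; that takes the difference from -4.3 kcal/mol to -3.1 kcal/mol: a change of 1.2 kcal/mol.

From 178 reactions of this class 149 pairs were formed and counted: one reaction energy shifts by 0.7 kcal/mol and a pair's difference by 0.4 kcal/mol (median sizes); in eight pairs out of ten the difference changes by 0.6 kcal/mol at most; 101 pairs can be ranked in the gas phase, and in the conductor-like model of toluene the ranking is unchanged in 92, reversed in none and lost, as too close, in 9; this pair is part of that count.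

In the case of one more pair from this class, take the difference as it stands in the gas phase and use that value in the conductor-like model of toluene: eight pairs out of ten stay within 0.6 kcal/mol; the ranking is kept in 92 of 101 ranked pairs; one reaction energy alone shifts by 0.7 kcal/mol in the median, more than the 0.4 kcal/mol of a difference but short of double; the counts compare one setting with the other and give no verdict on the continuum model.

The rule, applied to this pair, misses by 1.2 kcal/mol, outside the 0.6 kcal/mol allowed; the ranking is the same both times: the methylsulfonyl member lies lower in the gas phase and in the conductor-like model of toluene.

How often such an estimate holds was counted on some computed cases of the class; for further cases it may hold less often.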